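`O=[N+]([O-])c1cccc(/[CH:4]=[S+:5]/[O-:2])c1.FC(F)(F)[C:3]#[CH:8]`

I start with what hangs on the reacting atoms. C4 carries one hydrogen and a benzene ring bearing a nitro group, and it is double-bonded to S5, which in turn holds O2. S5 carries a formal positive charge and O2 a formal negative one. On the other partner, C3 carries the trifluoromethyl group and C8 carries one hydrogen, and those two carbons share a triple bond. The reaction as drawn is `O=[N+]([O-])c1cccc(/[CH:4]=[S+:5]/[O-:2])c1.FC(F)(F)[C:3]#[CH:8]>>O=[N+]([O-])c1cccc([C@H:4]2[S:5][O:2][C:3](C(F)(F)F)=[CH:8]2)c1`. As drawn, from left to right, this step is a 1,3-dipolar cycloaddition of a sulfine (a thiocarbonyl oxide) to an alkyne.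

Reading the two sides, C4-C8 forms and O2-C3 forms, so a ring of five atoms closes: C4, S5, O2, C3 and C8. C4-S5 drops to a single bond, and C8-C3 goes from triple to double as drawn.

When a colleague tells me the barrier of a step like this, I have questions. How high is the climb? Which kind of energy stands behind that figure? What happens to the figure when the method changes, with the structures left alone? And where does the step end up?

What follows is electronic energy at ωB97M-V/def2-TZVP on geometries from B3LYP-D3(BJ)/def2-SVP in the gas phase wherever nothing else is named, with each barrier counted from the separated molecules. For this step the calculation finds a barrier of 17.5 kcal/mol in electronic energy above the separated molecules at ωB97M-V/def2-TZVP//B3LYP-D3(BJ)/def2-SVP in the gas phase.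

Now I go through the kinds of energy, one at a time. With the zero-point correction, the same saddle point has a barrier of 18.3 kcal/mol in electronic energy with zero-point energy above the separated molecules at ωB97M-V/def2-TZVP//B3LYP-D3(BJ)/def2-SVP in the gas phase. Going from electronic energy to electronic energy with zero-point energy at B3LYP-D3(BJ)/def2-SVP in the gas phase moves the barrier, counted from the separated molecules, by 0.8 kcal/mol, which counts as about the same. Enthalpy gives a barrier of 17.9 kcal/mol in enthalpy above the separated molecules at ωB97M-V/def2-TZVP//B3LYP-D3(BJ)/def2-SVP in the gas phase. Going from electronic energy to enthalpy at B3LYP-D3(BJ)/def2-SVP in the gas phase moves the barrier, counted from the separated molecules, by 0.4 kcal/mol, which counts as about the same.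

Free energy comes next, and the calculation has a barrier of 30.8 kcal/mol in free energy (harmonic, 1 atm) above the separated molecules at ωB97M-V/def2-TZVP//B3LYP-D3(BJ)/def2-SVP in the gas phase. Going from electronic energy to free energy (harmonic, 1 atm) at B3LYP-D3(BJ)/def2-SVP in the gas phase raises the barrier, counted from the separated molecules, by 13.3 kcal/mol.

The treatment of low modes after Grimme places each vibration's entropy between that of a harmonic oscillator and that of a free rotor, the softer the vibration the closer to the rotor, while zero-point energy and enthalpy stay harmonic. Handled that way, the step has a barrier of 31.9 kcal/mol in free energy (low modes after Grimme, 1 atm) above the separated molecules at ωB97M-V/def2-TZVP//B3LYP-D3(BJ)/def2-SVP in the gas phase.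

The standard state is the remaining choice. With the harmonic treatment, the other standard state gives a barrier of 28.9 kcal/mol in free energy (harmonic, 1 M) above the separated molecules at ωB97M-V/def2-TZVP//B3LYP-D3(BJ)/def2-SVP in the gas phase. Going from electronic energy to free energy (harmonic, 1 M) at B3LYP-D3(BJ)/def2-SVP in the gas phase raises the barrier, counted from the separated molecules, by 11.4 kcal/mol. With the low-mode treatment, it gives a barrier of 30.0 kcal/mol in free energy (low modes after Grimme, 1 M) above the separated molecules at ωB97M-V/def2-TZVP//B3LYP-D3(BJ)/def2-SVP in the gas phase. Going from electronic energy to free energy (low modes after Grimme, 1 M) at B3LYP-D3(BJ)/def2-SVP in the gas phase raises the barrier, counted from the separated molecules, by 12.5 kcal/mol.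

Next I leave the structures alone and change the method. On the geometries optimised at B3LYP-D3(BJ)/def2-SVP, the saddle point's and those of the minima on both sides, the barrier in electronic energy above the separated molecules in the gas phase comes to 8.7 kcal/mol at B3LYP-D3(BJ)/def2-SVP, 15.4 kcal/mol at B3LYP/6-31G(d), 12.6 kcal/mol at M06-2X/6-311+G(d,p), 18.2 kcal/mol at M06-2X/def2-TZVP and 17.5 kcal/mol at ωB97M-V/def2-TZVP. Each of the others can be held up against the method that produced the geometries. To begin with, set against B3LYP-D3(BJ)/def2-SVP, B3LYP/6-31G(d)//B3LYP-D3(BJ)/def2-SVP raises the barrier, counted from the separated molecules, by 6.7 kcal/mol, both in electronic energy in the gas phase. Next, set against B3LYP-D3(BJ)/def2-SVP, M06-2X/6-311+G(d,p)//B3LYP-D3(BJ)/def2-SVP raises the barrier, counted from the separated molecules, by 3.9 kcal/mol, both in electronic energy in the gas phase. Finally, set against B3LYP-D3(BJ)/def2-SVP, M06-2X/def2-TZVP//B3LYP-D3(BJ)/def2-SVP raises the barrier, counted from the separated molecules, by 9.5 kcal/mol, both in electronic energy in the gas phase.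

That leaves the ring at the end of the path. The step has a reaction energy of -54.1 kcal/mol in electronic energy between the minima at the two ends of the path at ωB97M-V/def2-TZVP//B3LYP-D3(BJ)/def2-SVP in the gas phase. The geometry's own method gives a reaction energy of -61.9 kcal/mol in electronic energy between the minima at the two ends of the path at B3LYP-D3(BJ)/def2-SVP in the gas phase.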